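Look at the drawing before any energy. In `Cl[B:8](Cl)[CH2:2]/[CH:6]=[CH:7]/c1ccc(Br)cc1` the boron B8 carries two chlorines and sits on the methylene carbon C2. C2 is joined to C6, C6 is double-bonded to C7, and C7 carries the 4-bromophenyl ring. The other partner, `C[Si](C)(C)/[CH:7]=[CH:6]/[CH2:2][B:8](Cl)Cl`, has the same three-carbon chain and the same boron end, with a trimethylsilyl group on C7 in place of the ring.

The step is a shift of boron along the chain: `Cl[B:8](Cl)[CH2:2]/[CH:6]=[CH:7]/c1ccc(Br)cc1>>Cl[B:8](Cl)[C@@H:7](c1ccc(Br)cc1)[CH:6]=[CH2:2]`. One bond forms, B8-C7, and one breaks, B8-C2. C2-C6 rises to a double bond and C6-C7 drops to a single bond. C2 ends up as the methylene end of a vinyl group. The group that was changed therefore stands directly on an atom that gains a bond to boron, and it stays there throughout.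

What does this one swap do to the barrier? What does it do at the transition state, to the bonds at boron and to the atoms around them? And where does each step end?

For the energies, the level is ωB97M-V/def2-TZVP//B3LYP-D3(BJ)/def2-SVP in the gas phase and the energies are given in electronic energy, unless something else is named; a barrier is counted from the reactant at its lowest located minimum. Across the pair, from the trimethylsilyl member to the 4-bromophenyl member the barrier in electronic energy above the reactant at its lowest located minimum at ωB97M-V/def2-TZVP//B3LYP-D3(BJ)/def2-SVP in the gas phase goes up by 3.5 kcal/mol, from 19.0 kcal/mol to 22.5 kcal/mol.

Now the two transition states. Here, by bond order is meant the Wiberg bond order in the IAO basis, by charge the IAO charge, at B3LYP-D3(BJ)/def2-SVP. The varied group stands on C7. The bond to look at next is B8-C7, the new one. How far has it come? In the calculation, the share of its change in bond order that B8-C7 has made at the transition state of the 4-bromophenyl member, 65%, is larger than that at the transition state of the trimethylsilyl member, 58%.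

Then comes B8-C2, the bond at the far end of the chain. For this bond, B8-C2 stands at 43% of its change in bond order at the transition state of the trimethylsilyl member, and B8-C2 stands at 48% of its change in bond order at the transition state of the 4-bromophenyl member. How do the two bonds stand against each other within each member? The optimised structures give this answer: at the transition state of the trimethylsilyl member, B8-C7 is further along than B8-C2, and at the transition state of the 4-bromophenyl member, B8-C7 is further along than B8-C2. Along the path, the transition state is central in both members.

What charge sits on C7, the carbon that carries the varied group? At this point, the charge on C7 at the transition state of the trimethylsilyl member, -0.47 e, is more negative than that at the transition state of the 4-bromophenyl member, -0.19 e. At the other two reacting atoms, the two members are about the same in the charge on B8 and the charge on C2, all at the transition state.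

Where does each step end? Comparing the two sides of each reaction, the reaction energy in electronic energy between the separate, relaxed molecules of the two sides at ωB97M-V/def2-TZVP//B3LYP-D3(BJ)/def2-SVP in the gas phase for the trimethylsilyl member, -4.9 kcal/mol, is lower than that for the 4-bromophenyl member, 4.6 kcal/mol.

For a second reading of the two barriers, the barrier in electronic energy above the reactant at its lowest located minimum at B3LYP-D3(BJ)/def2-SVP in the gas phase for the trimethylsilyl member, 21.2 kcal/mol, is lower than that for the 4-bromophenyl member, 26.1 kcal/mol.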